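`CCC/[C:1](=[N:9]\C)[O:2][c:5]1ccccc1>>CCC[C:1]([N:9](C)[c:5]1ccccc1)=[O:2]`

`C/[N:9]=[C:1](\c1ccc(F)cc1)[O:2][c:5]1ccccc1>>C[N:9]([C:1](c1ccc(F)cc1)=[O:2])[c:5]1ccccc1`

Read from left to right, both reactions drawn here are of one class: each is a Chapman rearrangement.

One group is all that separates the two structures, and it stands on C1: the propyl member has a straight three-carbon chain there, the 4-fluorophenyl member a benzene ring with fluorine at the position para to C1. Apart from that group, the two starting materials are drawn alike. Each is an aryl imidate: C1 is double-bonded to N9, which carries a methyl group, and single-bonded to O2, which carries a plain phenyl ring through its ring carbon C5. In both members that phenyl ring changes partner: the C5-N9 bond forms and the C5-O2 bond breaks, and the ring ends up on nitrogen. In the same step, O2-C1 rises to a double bond and C1-N9 drops to a single bond. The changed group keeps its own bonds as drawn. Its carbon of attachment, C1, keeps the same three neighbours throughout, and it lies directly between O2 and N9, the two atoms that lose and gain the phenyl ring. The group therefore sits next to the atoms that lose and gain a bond, and one atom away from each of them. The products are tertiary amides, with a carbonyl at C1 and methyl and phenyl on N9: the propyl member gives a butanamide, the 4-fluorophenyl member a benzamide whose acyl ring keeps its fluorine.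

The energies in both media rest on the geometries optimised in the gas phase; every barrier below is an electronic energy at B3LYP-D3(BJ)/def2-SVP; the two barriers have the same kind of zero: the reactant at its lowest located minimum; which barrier is the lower is said only for gaps over 1.0 kcal/mol.

In the gas phase one finds a barrier of 40.9 kcal/mol for the propyl member and of 39.4 kcal/mol for the 4-fluorophenyl member; the gap is 1.5 kcal/mol, and the lower barrier is the 4-fluorophenyl member's.

For the propyl member the barrier in a conductor-like polarizable continuum model of acetonitrile is 38.8 kcal/mol, for the 4-fluorophenyl member it is 37.9 kcal/mol: 0.9 kcal/mol apart, and so too close to call.

From the gas phase to the conductor-like model of acetonitrile the propyl member's barrier moves by -2.1 kcal/mol and the 4-fluorophenyl member's by -1.5 kcal/mol; taken as the 4-fluorophenyl member's barrier less the propyl member's, the gap is -1.5 kcal/mol in the gas phase and -0.9 kcal/mol in the conductor-like model of acetonitrile, a move of 0.6 kcal/mol.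

Over 178 counted pairs, made of 132 reactions of this class, a barrier's move has a median size of 2.1 kcal/mol, a gap's move one of 0.7 kcal/mol, and eight of ten gaps move by no more than 1.6 kcal/mol; among the 99 pairs with a called gap in the gas phase the order is the same in the conductor-like model of acetonitrile for 77, the other way round for none and too close to call for 22; this pair is one of those counted.

With a further pair of the class in view, the gap in the gas phase carries over to the conductor-like model of acetonitrile as it is, within 1.6 kcal/mol in eight cases of ten; a barrier by itself moves by 2.1 kcal/mol in the median, at least twice as far as a gap (0.7 kcal/mol); these numbers are on the change of medium alone, not on how true the continuum model is.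

Worked on this pair: a move of 0.6 kcal/mol, within the allowance of 1.6 kcal/mol; the 4-fluorophenyl member has the lower barrier in the gas phase; in the conductor-like model of acetonitrile the two are too close to call.

How often such an estimate holds was counted on some computed cases of the class; for further cases it may hold less often.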